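Student: If methane adds to the two ends of butadiene, which bonds change, and how far has each come at the saddle point?

Begin with the drawn structures. The diene `[CH2:5]=[CH:2][CH:6]=[CH2:8]` has two methylene ends, C5 and C8, and two inner carbons, C2 and C6, each carrying one hydrogen. No other group sits on any of them. The partner `[CH4:7]` is a carbon, C7, with four hydrogens, of which H7 is the one that matters. In the product `[CH3:5]/[CH:2]=[CH:6]\[CH2:8][CH3:7]`, the former H7 sits on C5 and the methyl carbon C7 sits on C8. Two bonds form, C5-H7 and C8-C7. One bond, C7-H7, breaks. In the diene, C8-C6 drops to a single bond, C5-C2 drops to a single bond, and C6-C2 rises to a double bond. The six reacting atoms make a ring of six at the transition state.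

What would one expect from the structures alone? The forecaster reasoned that the carbon-hydrogen bond of methane is strong and nonpolar, and that neither partner has a substituent to polarise it. It thought that C7 would have to keep H7 and reach for C8 at once, and that a directional orbital on carbon should overlap poorly with two partners. The forecaster judged that the energy released would help little, so a very high barrier was expected. On geometry, the forecaster argued that the round orbital of hydrogen could bridge C7 and C5 easily, so C7-H7 should be strongly stretched. The methyl group would have to turn its orbital toward C8, so the forecaster expected C8-C7 to be long and less advanced than the breaking of C7-H7.

Bond orders (Wiberg, IAO basis) and IAO charges are ours, at B3LYP-D3(BJ)/def2-SVP on the geometries of the RGD1 data set. The saddle point and the energies are that set's own: electronic energies at B3LYP-D3/TZVP in the gas phase, each side as the set optimised it, each molecule on its own. The set assigned the saddle point to this reaction with a trained classifier, and it reports no path followed from it at a DFT level.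

The optimised saddle point shows 1.29 Å for C5-H7 and 2.43 Å for C8-C7 and 1.52 Å for C7-H7 at the transition state. For the breaking bond, the forecast of 1.55 Å for C7-H7 is 0.03 Å longer than the calculated value and counts as a hit. On the new carbon-carbon contact: the forecast of 2.30 Å for C8-C7 is 0.13 Å shorter than the calculated value and counts as a hit.

How far has each bond come? In shares of bond order, C5-H7 has made 60% of its change in bond order, and C8-C7 has made 40% of its change in bond order. The forecast that C7-H7 would be further along than C8-C7 at the transition state holds: at the transition state, C7-H7 is further along than C8-C7; by the shares of their change, 62% for C7-H7 and 40% for C8-C7. For the two bonds to hydrogen, C7-H7 and C5-H7 are about equally far along at the transition state. As a whole, on average the three forming and breaking bonds stand at 54% of their change in bond order at the transition state, and the saddle point is central.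

Now the energies. The calculation finds a barrier of 62.0 kcal/mol above the separate reactants. Here the blind forecast of 88.0 kcal/mol for the barrier lies 26.0 kcal/mol over the calculated value. Comparing the two sides yields a reaction energy that comes to -15.6 kcal/mol. The way back has a reverse barrier of 77.7 kcal/mol above the product.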